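Let us put the step on the board: `c1[c:8]c(OC[CH:7]=[CH2:6])c(C)cc1C(n1c2c(cc1)cccn2)=O>>Cc1c2OC[CH:7][CH2:6][c:8]2cc(C(=O)n2c3ncccc3cc2)c1`. We see that C8 is a ring carbon carrying no hydrogen, and it stands next to the ring carbon that bears the ether oxygen. That oxygen-bearing carbon has a methyl group on its other neighbouring ring carbon. From the oxygen, a methylene group links to C7, and C7 is double-bonded to the terminal carbon C6. A carbonyl group, bonded to a ring nitrogen of the fused heterocycle, sits two ring positions round from C8.

What has to change? The new bond C6-C8 forms, and C6-C7 becomes single. In kind, the step is a six-membered ring closure by an aryl radical on an allyl group.

The forecaster reasoned that an aryl radical is very reactive, and that attack on an unsubstituted terminal alkene carbon is intrinsically easy. The forecaster argued that the link through oxygen makes the attack geometry awkward, and that this cost should raise the barrier above the open-chain case. The forecaster pictured a long forming bond at the transition state, since the step should be strongly exothermic. The ring constraint should make that bond a little shorter than in an intermolecular addition.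

Now we look at the saddle point, where the computed structure shows C6-C8 measuring 2.31 Å at the saddle. As for the forming bond, the forecast of 2.30 Å for C6-C8 came out 0.01 Å too short. For the alkene bond, we line up C6-C7 measuring 1.32 Å in the path's first minimum, C6-C7 measuring 1.34 Å in the transition structure and C6-C7 measuring 1.48 Å at the product end of the path. The ring closure itself shows up as C6-C8 measuring 1.51 Å at the path's product end.

How high is the climb? For the energies, gas-phase electronic energy is meant, measured from the path's first minimum. Coordinates and energies were taken from OrbMol v2 (a neural network potential). For the climb we have an 8.6 kcal/mol barrier. The blind guess of 8.0 kcal/mol for the barrier lay 0.6 kcal/mol too low. Where does the step finish? We write down a -38.5 kcal/mol reaction energy from start to end of the path. The barrier is that of a single starting conformer. The potential imitates ωB97M-V with def2-TZVPD.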